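At the reactant end of the path, before any bond has started to change, the carbene and the alkyne are still two separate molecules, and the labelled step runs from them to one product: `[Cl:6][C:1][Cl:8].CC(C)CC(C)(C)[C:2]#[CH:7]>>CC(C)CC(C)(C)[C:2]1=[CH:7][C@@:1]1([Cl:6])[Cl:8]`. As drawn, from left to right, this step is an addition of a singlet carbene to an alkyne (a cyclopropene forms).

The carbene is a lone carbon atom, C1, which carries two chlorine atoms, Cl6 and Cl8, and nothing else. It has no hydrogen and no formal charge. The alkyne is a terminal one, with its triple bond between C2 and C7. C7 stands at the end of the chain and bears one hydrogen atom. C2 bears a quaternary carbon, which has no label and takes no part in the bond changes as drawn. That carbon holds two methyl groups and a methylene group, and the methylene group is joined in turn to a carbon with one hydrogen and two further methyl groups. The two ends of the triple bond therefore differ as drawn: one carries hydrogen, the other a carbon that has no hydrogen.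

Two bonds form in this step, C1-C7 and C1-C2, and both start from the one carbene carbon. The bond C7-C2 remains in place, drawn triple in the alkyne and double in the product. The drawn ends of a path fix connections of this kind; they do not tell how far any bond has come at a point between them. As drawn, no bond breaks. Cl6 and Cl8 stay on C1, each joined by a bond drawn single at both ends of the step. The hydrogen stays on C7, and the side chain stays on C2. C1 goes from two neighbours in the carbene to four in the product, while C2 and C7 each go from two neighbours to three.

The product contains a three-membered ring. Its carbon-carbon double bond carries the hydrogen at one end and the side chain at the other, and the remaining ring member carries both chlorine atoms.

Counted from the complex of the two partners, the energies are electronic, at B3LYP-D3(BJ)/def2-SVP in the gas phase; how far a bond has come is measured by the share made of its change in Wiberg bond order from end to end of the path. This step's barrier is 2.6 kcal/mol and its reaction energy -69.5 kcal/mol. At the saddle point C1-C7 measures 2.55 Å (bond order 0.26) and C1-C2 measures 2.19 Å (bond order 0.26). The 207 steps of its class, computed alike, have a median of 27% for how far the two forming bonds have come at the saddle point, and eight of ten lie between 20% and 36%; here it is 23% on the mean: this step lies inside that span. Up to a reaction energy of -55.8 kcal/mol, their median, these steps make up the more downhill half, with saddle points at a median of 25%; the other half at 32%: in this class the bonds have come less far at the saddle points of the more downhill steps; this step is of the more downhill half. Its class beside two others computed alike, in the order of their median reaction energies; each gives that median and the median of how far the bonds have come at the saddle points: this step's class, 207 steps: -55.8 kcal/mol, 27%; a 1,3-dipolar cycloaddition of a diazo compound to an imine, 66 steps: -14.9 kcal/mol, 37%; a loss of dihydrogen from a cyclohexa-1,4-diene to an arene, 113 steps: -2.4 kcal/mol, 48%. A next step of this step's class has 9 points to allow for around the class's median: eight of ten or more of its steps keep within that; less far the more downhill that next step is.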